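How high is the barrier in these two amides? Turn to the drawings before you ask for a figure.

Here is compound P: `[c:3]1(OC)c(cc(c[c:7]1[NH:4][C:8](=[O:5])[c:1]1[cH:2]c2c([nH]1)cccc2)C(C)(C)C)NS(=O)(C)=O`

Beside it stands compound Q: `c1c[c:14]([c:12]([NH:9][C:13](=[O:10])[C@@H:15]2[C@@H](O)[C@@H](O)[C@H]([O:11]2)n2cnc3c2ncnc3N)c(C)c1)C`

Behind the energies and structures stands the neural network potential OrbMol v2.

What is alike at the moving part? In each drawing a carbonyl carbon holds an oxygen and a nitrogen, and that nitrogen holds a hydrogen and a benzene ring. You read C8, O5, N4, H4 and C7 in compound P, and C13, O10, N9, H9 and C12 in compound Q. The step, each time, is a turn about the bond from carbon to nitrogen in an N-aryl amide.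

What differs there? In compound P, C8 also bonds to C1, a carbon of the pyrrole ring of an indole, and the ring carbon beside C7 carries a methoxy group. In compound Q, C13 bonds to C15, a carbon of a sugar ring, with the ring oxygen O11 attached directly to C15. The benzene ring of compound Q carries a methyl group on each side of C12.

Which group faces the carbonyl oxygen? Start with compound P. In the first minimum C7 of compound P stands on the side of O5, and in the second minimum H4 does. At the saddle point C7 and H4 of compound P straddle the carbonyl plane and lean toward O5. In the first minimum the torsion O5-C8-N4-H4 of compound P is about 180°, at the saddle point 68°, in the second minimum about 15°. C8-N4 of compound P reads 1.44 Å in the transition structure, against 1.36 Å in the first minimum and 1.37 Å in the second minimum. The total of the bond angles around N4 of compound P goes from 360° in the first minimum to about 335° at the saddle point and to 360° in the second minimum. C7-N4 of compound P turns as well on the way. The twist about C7-N4 (zero when flat) of compound P moves from about 15° through about 55° at the transition state to about 40°. C8-C1 of compound P goes from 1.48 Å in the first minimum to 1.45 Å at the saddle point and to 1.48 Å in the second minimum.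

What does that turn cost? Energies are gas-phase electronic energy, counted from the starting minimum. You pay a 13.4 kcal/mol barrier for compound P. One starting conformer of each molecule was followed. The second minimum of compound P sits 5.3 kcal/mol above the first, which leaves 8.1 kcal/mol for the reverse step of compound P.

Now take compound Q and follow the same steps. In the first minimum C12 of compound Q stands on the side of O10, and in the second minimum H9 does. In the first minimum H9···O11 of compound Q is 2.1 Å, at the saddle point 3.6 Å, in the second minimum 3.8 Å. At the saddle point both groups on N9 of compound Q lean toward O10, one on each face of the carbonyl plane. At the saddle point the torsion angle O10-C13-N9-C12 of compound Q comes to -66°; it is about -5° in the first minimum and about 170° in the second minimum. In the first minimum C13-N9 of compound Q is 1.36 Å, at the saddle point 1.45 Å, in the second minimum 1.37 Å. The sum of the three bond angles at N9 of compound Q goes from 357° in the first minimum to about 335° at the saddle point and to 359° in the second minimum. C12-N9 of compound Q turns as well on the way. The twist about C12-N9 (zero when flat) of compound Q moves from about 65° through about 30° at the transition state to about 85°. C13-C15 of compound Q is 1.52 Å at all three points.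

Here you climb to a saddle point 18.7 kcal/mol above the start for compound Q. End minus start of compound Q comes to 0.5 kcal/mol, and the two count as level. The potential imitates ωB97M-V with def2-TZVPD.

Keep the limits of these figures in view. Each molecule has a single located saddle point here, and more may exist.

Now set the two side by side. Compound P passes over a barrier 5.3 kcal/mol lower than that of compound Q.

Before you credit the axis alone, look back at the drawings, from the tert-butyl group and the methanesulfonamide of compound P to the adenine on the sugar ring of compound Q. The molecules differ in more than the groups next to the axis.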